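`C1CC1[CH2:8][OH:4].C[C:7](C(F)(F)F)=[O:3]>>C1CC1[CH:8]=[O:4].C[C@H:7](C(F)(F)F)[OH:3]`

`Brc1ccc([CH2:8][OH:4])cc1.C[C:7](C(F)(F)F)=[O:3]>>Brc1ccc([CH:8]=[O:4])cc1.C[C@@H:7](C(F)(F)F)[OH:3]`

The pair shown is made of two reactions of a single class: from left to right as drawn, an uncatalysed transfer of two hydrogens from an alcohol to a carbonyl group each time.

The cyclopropyl member and the 4-bromophenyl member have the same ketone on the left-hand side: its carbonyl carbon C7 carries a methyl group and a trifluoromethyl group and is double-bonded to O3. Beside the ketone in each member stands a primary alcohol. Its carbon C8 carries two hydrogens, one of them H8, and its oxygen O4 carries H4. The right-hand side of each member holds an aldehyde, formed from that primary alcohol, and a secondary alcohol, formed from the ketone. Between the two sides, the bonds change alike in both members: H8-C7 and H4-O3 form, while H8-C8 and O4-H4 break. C8-O4 rises to a double bond, and C7-O3 drops to a single bond.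

The one group that is changed stands on C8. The cyclopropyl member has a cyclopropyl group there, and the 4-bromophenyl member has a 4-bromophenyl group. The cyclopropyl group is a three-membered carbon ring. The 4-bromophenyl group is a six-membered benzene ring with bromine on the ring carbon opposite the point of attachment. In each member, the group is bonded directly to C8, an atom whose bonds change, in the primary alcohol on the left and in the aldehyde on the right. The group appears in neither the ketone nor the secondary alcohol, so it has no bond to C7 or O3 on either side.

Reaction energies are ranked with their signs, the more negative being the lower, and not ranked at 1.0 kcal/mol or less apart; reactants and products keep the structures optimised at B3LYP-D3(BJ)/def2-SVP, at whichever level their energy is computed; what is compared throughout is the electronic reaction energy in the gas phase; both reaction energies are defined alike: the difference between the separate, relaxed molecules of the two sides, with the left-hand side subtracted.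

For the reaction energy at B3LYP-D3(BJ)/def2-SVP the calculation returns -8.5 kcal/mol for the cyclopropyl member and -9.2 kcal/mol for the 4-bromophenyl member: too close to call, the difference being 0.7 kcal/mol.

At B3LYP-D3(BJ)/def2-TZVP, -7.5 kcal/mol is computed as the reaction energy of the cyclopropyl member, -8.7 kcal/mol as that of the 4-bromophenyl member: the 4-bromophenyl member is lower in reaction energy by 1.2 kcal/mol.

Subtracting the cyclopropyl member's reaction energy from the 4-bromophenyl member's gives the energy of a formal exchange: the 4-bromophenyl member's reaction forwards, the cyclopropyl member's backwards.

From B3LYP-D3(BJ)/def2-SVP to B3LYP-D3(BJ)/def2-TZVP, +1.0 kcal/mol is the shift of the cyclopropyl member's reaction energy and +0.5 kcal/mol that of the 4-bromophenyl member's; the difference between the two changes by 0.5 kcal/mol, from -0.7 kcal/mol to -1.2 kcal/mol.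

In this class, where 249 pairs of 225 reactions are counted, the median sizes are 1.0 kcal/mol for the shift of a reaction energy and 0.4 kcal/mol for the change of a difference; in eight pairs out of ten the change stays at 0.8 kcal/mol or less; 157 pairs can be ranked at B3LYP-D3(BJ)/def2-SVP, and at B3LYP-D3(BJ)/def2-TZVP the ranking is unchanged in 146, reversed in none and lost, as too close, in 11; this pair was itself counted.

For one more pair from the class, estimate the difference at B3LYP-D3(BJ)/def2-TZVP by the one at B3LYP-D3(BJ)/def2-SVP; eight times out of ten the two lie within 0.8 kcal/mol; of the 157 ranked pairs the ranking survives in 146; the 0.4 kcal/mol of a difference compares with 1.0 kcal/mol for a reaction energy on its own: at least double; whether either level is right in itself, these counts do not say.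

This pair's own difference changes by 0.5 kcal/mol between the two settings, within the rule's 0.8 kcal/mol; the call is too close at B3LYP-D3(BJ)/def2-SVP; at B3LYP-D3(BJ)/def2-TZVP the lower reaction energy belongs to the 4-bromophenyl member.

How often such an estimate holds was counted on some computed cases of the class; for further cases it may hold less often.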